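`Cl[C:2]#[N+:6][N-:3]c1ccccc1.CC[C:4]#[CH:9]>>CC[c:4]1[n:3](-c2ccccc2)[n:6][c:2](Cl)[cH:9]1`

`Cl[C:2]#[N+:6][N-:3]c1ccccc1.OC[C:4]#[CH:9]>>OC[c:4]1[n:3](-c2ccccc2)[n:6][c:2](Cl)[cH:9]1`

The pair shown is made of two reactions of a single class: from left to right as drawn, a 1,3-dipolar cycloaddition of a nitrile imine to an alkyne each time.

Both the ethyl member and the hydroxymethyl member start from one nitrile imine, `Cl[C:2]#[N+:6][N-:3]c1ccccc1`: C2 carries the chlorine and is triply bonded to N6, and N6 is joined to N3, which carries the phenyl ring. N6 bears a positive formal charge and N3 a negative one. The other molecule on the left-hand side is in each case a terminal alkyne with the triple bond C4-C9 and a hydrogen on C9: `[CH:9]#[C:4]CC` in the ethyl member, `[CH:9]#[C:4]CO` in the hydroxymethyl member. The right-hand side is one molecule, `CC[c:4]1[cH:9][c:2](Cl)[n:6][n:3]1-c1ccccc1` in the ethyl member and `OC[c:4]1[cH:9][c:2](Cl)[n:6][n:3]1-c1ccccc1` in the hydroxymethyl member: a pyrazole whose five-membered ring runs through C2, N6, N3, C4 and C9. Two bonds are new there, C2-C9 and N3-C4. No bond between labelled atoms is gone, but C2-N6 and C4-C9 are no longer triple bonds; each is now a ring bond, and the two formal charges have disappeared. The one group that is changed is the substituent on C4: ethyl in the ethyl member, hydroxymethyl in the hydroxymethyl member. On both sides it stands directly on an atom whose bonds change: on an alkyne carbon at the left, and at the right on a ring carbon bonded to N3.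

Reaction energies are ranked with their signs, the more negative being the lower, and not ranked at 1.0 kcal/mol or less apart; the four reaction energies are electronic energies, computed for the gas phase; either member's reaction energy is a difference between the separate, relaxed molecules of the two sides: right-hand side less left-hand side; the same structures, those optimised at B3LYP-D3(BJ)/def2-SVP, are used at both levels.

Taken at B3LYP-D3(BJ)/def2-SVP, the reaction energy is -111.8 kcal/mol in the ethyl member's case and -116.3 kcal/mol in the hydroxymethyl member's; the two differ by 4.5 kcal/mol, with the hydroxymethyl member the lower.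

The ethyl member has a reaction energy of -104.0 kcal/mol at B3LYP-D3(BJ)/def2-TZVP, the hydroxymethyl member one of -107.0 kcal/mol; the two differ by 3.0 kcal/mol, with the hydroxymethyl member the lower.

The difference, the hydroxymethyl member's reaction energy less the ethyl member's, is itself a reaction energy: that of a formal exchange, the hydroxymethyl member's reaction run forwards and the ethyl member's run backwards.

As the level changes, the ethyl member's reaction energy shifts by +7.8 kcal/mol, the hydroxymethyl member's by +9.3 kcal/mol; that takes the difference from -4.5 kcal/mol to -3.0 kcal/mol: a change of 1.5 kcal/mol.

The count for this class covers 114 pairs built from 136 reactions: signs aside, the median is 8.6 kcal/mol for a reaction energy's shift and 0.5 kcal/mol for a difference's change, and 0.9 kcal/mol bounds the change in eight pairs out of ten; a lower member is named at B3LYP-D3(BJ)/def2-SVP in 87 pairs; at B3LYP-D3(BJ)/def2-TZVP that member stays lower in 85, gives way in none, and the call is too close in 2; this pair is part of that count.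

If a further pair from the class is to be judged, the difference at B3LYP-D3(BJ)/def2-SVP is kept as the estimate at B3LYP-D3(BJ)/def2-TZVP, with 0.9 kcal/mol either way covering eight cases out of ten; of the 87 ranked pairs the ranking survives in 85; for a single reaction energy the median shift is 8.6 kcal/mol, two times the difference's 0.5 kcal/mol or more; the 0.9 kcal/mol reflects how the differences scatter, not how accurate either level is.

For this pair the rule is off by 1.5 kcal/mol, a miss outside the 0.9 kcal/mol that covers eight pairs in ten; the hydroxymethyl member stays the lower member, at B3LYP-D3(BJ)/def2-SVP and at B3LYP-D3(BJ)/def2-TZVP.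

How often such an estimate holds was counted on some computed cases of the class; for further cases it may hold less often.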